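`C[C:7](O)=[O:3].C[C:8](C)=[CH2:9]`

Four atoms carry every change of this step: C7 and O3 of the acid `C[C:7](=[O:3])O`, and C8 and C9 of the alkene `[CH2:9]=[C:8](C)C`. At the saddle point these reacting atoms form a ring of four.

Which bonds does the drawing ask for? C7-C8 forms and O3-C9 forms. C7-O3 drops to a single bond, and C8-C9 drops to a single bond as well. The labelled reaction is `C[C:7](O)=[O:3].C[C:8](C)=[CH2:9]>>C[C@@:7]1(O)[O:3][CH2:9][C:8]1(C)C`. The product `C[C:8]1(C)[CH2:9][O:3][C@@:7]1(C)O` keeps the hydroxyl group and one methyl group on C7, the two methyl groups on C8, and a methylene unit at C9 next to O3.

Where do the geometries come from? The saddle point and the minima on both sides of it were optimised at B3LYP-D3(BJ)/def2-SVP in the gas phase. Each of the remaining levels is a single point on those structures.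

How high is the barrier, and how does its value depend on the level at which it is evaluated? A convention comes in ahead of any value: energies are given in electronic energy at B3LYP-D3(BJ)/def2-SVP in the gas phase, unless something else is named, and a barrier is counted from the separated molecules.

What does the dispersion term contribute at the geometry's own level? In the calculation, at B3LYP-D3(BJ)/def2-SVP, in electronic energy, the D3(BJ) dispersion term lowers the barrier, counted from the separated molecules, by 7.0 kcal/mol.

What does the change to M06-2X do? On the same structures, going from B3LYP-D3(BJ)/def2-SVP to M06-2X/def2-TZVP//B3LYP-D3(BJ)/def2-SVP, in electronic energy in the gas phase, raises the barrier, counted from the separated molecules, by 3.6 kcal/mol.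

And the change to ωB97M-V? Here going from B3LYP-D3(BJ)/def2-SVP to ωB97M-V/def2-TZVP//B3LYP-D3(BJ)/def2-SVP, in electronic energy in the gas phase, raises the barrier, counted from the separated molecules, by 2.6 kcal/mol.

Which barriers stand behind these shifts? The geometry's own level yields a barrier of 62.8 kcal/mol in electronic energy above the separated molecules at B3LYP-D3(BJ)/def2-SVP in the gas phase.

With the dispersion term left out, the computed value is a barrier of 69.8 kcal/mol in electronic energy above the separated molecules at B3LYP/def2-SVP//B3LYP-D3(BJ)/def2-SVP in the gas phase.

The next single point gives a barrier of 66.3 kcal/mol in electronic energy above the separated molecules at M06-2X/def2-TZVP//B3LYP-D3(BJ)/def2-SVP in the gas phase.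

The remaining single point comes out as a barrier of 65.3 kcal/mol in electronic energy above the separated molecules at ωB97M-V/def2-TZVP//B3LYP-D3(BJ)/def2-SVP in the gas phase.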